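`COC[C:7]#[N+:1][S-:2].Clc1cccc([C:6]#[N:4])c1`

Two bonds have to be made on this board, C7-N4 and S2-C6, and we write them out in the methoxymethyl member: `COC[C:7]#[N+:1][S-:2].Clc1cccc([C:6]#[N:4])c1>>COC[c:7]1[n:1][s:2][c:6](-c2cccc(Cl)c2)[n:4]1`. Neither of them exists on the left of the arrow. There we have two separate molecules. One carries the sulfur: C7 is triple-bonded to N1, S2 hangs on N1, N1 bears a formal plus charge and S2 a formal minus charge. The other is `[N:4]#[C:6]c1cccc(Cl)c1`, and its cyano group holds C6 and N4, with C6 attached to the ring that bears the chlorine.

Let us look at what the drawing asks of these atoms. C7 and S2 are the two ends of a three-atom unit, and C6 and N4 are the two atoms of the cyano group. C7 takes N4 as a new neighbour, S2 takes C6, and a ring closes. The product is drawn with a five-membered ring of two carbons, two nitrogens and one sulfur. We find no drawn bond that breaks outright. C7-N1 and N4-C6 are drawn triple on the left and stand as ring bonds on the right.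

All four members share this skeleton and this cyano partner. What varies is the group on C7. The sulfur molecule of the methoxymethyl member is `COC[C:7]#[N+:1][S-:2]`. Beside it we write `[S-:2][N+:1]#[C:7]C1OCCO1` for the 1,3-dioxolan-2-yl member, `COC(=O)C[C:7]#[N+:1][S-:2]` for the (methoxycarbonyl)methyl member and `CCC[C:7]#[N+:1][S-:2]` for the propyl member. Each group hangs directly on C7, a carbon that takes up a new bond, and N1 lies between that group and S2.

We can sort the groups by reading outward from C7. In every member the atom attached to C7 is a carbon. In the methoxymethyl member that carbon is a methylene with one oxygen on it. In the 1,3-dioxolan-2-yl member it is a ring carbon with two oxygens on it. In the (methoxycarbonyl)methyl member it is a methylene attached to a carbonyl carbon, and in the propyl member a methylene attached to the next carbon of the chain. That gives us two pairs as drawn: oxygen directly on the carbon next to C7, and carbon in that place. A second sorting puts the three methylene groups on one side and the ring carbon of the 1,3-dioxolan-2-yl member on the other.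

Now we put the open questions on the board. How high is the climb to the saddle point in each member? How much does the group on C7 move it? Which other quantity changes from member to member along with it? And do C7-N4 and S2-C6 come in together at the transition state, or does one of them run ahead?

We need a convention for the energies: the level is ωB97M-V/def2-TZVP//B3LYP-D3(BJ)/def2-SVP in the gas phase, the energies are given in electronic energy and a barrier is counted from the separated molecules, unless something else is named. We begin by setting neighbours side by side. The barrier in electronic energy above the separated molecules at ωB97M-V/def2-TZVP//B3LYP-D3(BJ)/def2-SVP in the gas phase for the 1,3-dioxolan-2-yl member, 5.1 kcal/mol, is lower than that for the methoxymethyl member, 6.3 kcal/mol. Next we take the remaining two members, and the barrier in electronic energy above the separated molecules at ωB97M-V/def2-TZVP//B3LYP-D3(BJ)/def2-SVP in the gas phase for the (methoxycarbonyl)methyl member, 5.6 kcal/mol, and that for the propyl member, 6.1 kcal/mol, are about the same. Across all four we write down a range of 1.2 kcal/mol between the lowest and the highest value of the barrier in electronic energy above the separated molecules at ωB97M-V/def2-TZVP//B3LYP-D3(BJ)/def2-SVP in the gas phase in the series. Beside it on the board goes a range of 1.6 kcal/mol between the lowest and the highest value of the barrier in electronic energy above the separated molecules at B3LYP-D3(BJ)/def2-SVP in the gas phase in the series.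

We take the other quantities one at a time. How do the reaction energies run over the four members? In rising order of the reaction energy in electronic energy between the separate, relaxed molecules of the two sides at ωB97M-V/def2-TZVP//B3LYP-D3(BJ)/def2-SVP in the gas phase: the 1,3-dioxolan-2-yl member, -62.2 kcal/mol; the (methoxycarbonyl)methyl member, -60.8 kcal/mol; the methoxymethyl member, -58.7 kcal/mol, and the propyl member, -57.8 kcal/mol, about the same.

We keep that list on the board and turn to the saddle point. The drawing tells us which atoms meet, and for the rest we need the optimised structures. We agree on our words for this part: by bond order is meant the Wiberg bond order in the IAO basis, by charge the IAO charge, at B3LYP-D3(BJ)/def2-SVP. Where on the path does the saddle point stand? The transition state is early in all four members.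

Now the two new bonds, member by member. The optimised structures have 2.07 Å for C7-N4 and 2.63 Å for S2-C6 at the transition state of the methoxymethyl member, and 2.10 Å for C7-N4 and 2.66 Å for S2-C6 at the transition state of the 1,3-dioxolan-2-yl member. For the remaining pair they have 2.07 Å for C7-N4 and 2.66 Å for S2-C6 at the transition state of the (methoxycarbonyl)methyl member, and 2.09 Å for C7-N4 and 2.62 Å for S2-C6 at the transition state of the propyl member. Which of the two new bonds has come further in each member? At the transition state of the methoxymethyl member, C7-N4 and S2-C6 are about equally far along, and at the transition state of the 1,3-dioxolan-2-yl member, C7-N4 and S2-C6 are about equally far along. For the remaining pair, C7-N4 and S2-C6 are about equally far along at the transition state of the (methoxycarbonyl)methyl member, and C7-N4 and S2-C6 are about equally far along at the transition state of the propyl member.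

One more quantity belongs on the board, the charge on the atom that carries the varied group. How does it run over the four saddle points? In rising order of the charge on C7 at the transition state: the 1,3-dioxolan-2-yl member, 0.16 e, and the methoxymethyl member, 0.17 e, about the same; the (methoxycarbonyl)methyl member, 0.21 e, and the propyl member, 0.21 e, about the same. At the other end of the three-atom unit stands S2. The calculation places a charge of -0.03 e on S2 at the transition state of the methoxymethyl member, and a charge of -0.03 e on S2 at the transition state of the 1,3-dioxolan-2-yl member. For the remaining two members it places a charge of -0.05 e on S2 at the transition state of the (methoxycarbonyl)methyl member, and a charge of -0.06 e on S2 at the transition state of the propyl member.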